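Question: for the addition of `CCC#[N+][O-]` to `COC1=CCCC1=O`, follow the reaction along its computed path and say where the transition state lies, in which order the new bonds appear, and how high the barrier is.

Answer. At the reactant end the two molecules are still separate and every bond is as drawn. With labels, the first partner is `CC[C:5]#[N+:6][O-:9]`. It carries an ethyl group on C5, which is triply bonded to N6, and N6 bears a formal positive charge while its neighbour O9 bears a formal negative one. The second partner is `CO[C:2]1=[CH:3]CCC1=O`, a ring of five carbon atoms with a keto group. In it C2 carries the methoxy group and is doubly bonded to C3, which carries one hydrogen atom. The product is `CC[C:5]1=[N:6][O:9][C@@:2]2(OC)C(=O)CC[C@@H:3]12`. Comparing the drawings gives the list of changes. C5-C3 forms and O9-C2 forms, so two new bonds tie the partners into a bicyclic product. C5-N6 drops to a double bond and C3-C2 drops to a single bond. At the transition state the reacting atoms C5, N6, O9, C2 and C3 form a ring of five atoms.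

Three things are open. Where on the path does the energy reach its top? What do the two new bonds look like there? And which of them changes before the other?

Two conventions are needed for what comes next. For the bonds, bond orders are Wiberg bond orders in the IAO basis and charges are IAO charges. For the energies, the level is B3LYP-D3(BJ)/def2-SVP in the gas phase and the energies are given in electronic energy, unless something else is named; a barrier is counted from the complex of the two partners.

The place to look at is the top of the energy profile, and there the two contacts that become bonds, carbon to carbon and oxygen to carbon. In the calculation, at 22% of the stretch of the path in which the bonds change the electronic energy at B3LYP-D3(BJ)/def2-SVP in the gas phase is 10.8 kcal/mol above the complex of the two partners, with C5-C3 at 2.16 Å (bond order 0.31), O9-C2 at 2.57 Å (0.11). This point is the transition state itself, and its energy is the barrier of the path: the climb comes out as a barrier of 10.8 kcal/mol in electronic energy above the complex of the two partners at B3LYP-D3(BJ)/def2-SVP in the gas phase. A single-point energy on the same geometries yields a barrier of 15.1 kcal/mol in electronic energy above the complex of the two partners at ωB97M-V/def2-TZVP//B3LYP-D3(BJ)/def2-SVP in the gas phase.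

Beyond the top, the thing to watch is again the pair of contacts, each set against the value it had at the saddle point, and the energy relative to the starting complex. At the middle of the stretch the optimised path shows the following state of the molecule: at 50% of the stretch of the path in which the bonds change the electronic energy at B3LYP-D3(BJ)/def2-SVP in the gas phase is 1.0 kcal/mol below the complex of the two partners, with C5-C3 at 1.72 Å (bond order 0.79), O9-C2 at 2.35 Å (0.30).

That leaves the question of sequence. How do the two bond formations stand to one another over the whole path? Here the analysis of the bond orders is plain: along the path C5-C3 changes before O9-C2.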